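The ring in which the bonds change belongs to this step: `C/[CH:9]=[CH:4]/[CH:8]=[CH2:2].Fc1cccc(C[CH:6]=[O:7])c1>>C[C@@H:9]1[CH:4]=[CH:8][CH2:2][C@H:6](Cc2cccc(F)c2)[O:7]1`. At the saddle point the reacting atoms form a ring of six, running C2, C8, C4, C9, O7, C6 and back to C2, and the transition state is the endo one. The diene is `[CH2:2]=[CH:8]/[CH:4]=[CH:9]/C`, with a methyl group on C9 and a bare methylene end at C2. Its partner is `[O:7]=[CH:6]Cc1cccc(F)c1`: C6 is the aldehyde carbon, double-bonded to O7, and it carries a methylene group that leads on to a benzene ring with a fluorine on it.

Reading the two sides against each other, two bonds form, C2-C6 and C9-O7. C6-O7 drops to a single bond. C2-C8 and C4-C9 each drop to a single bond, and C8-C4 rises to a double bond. The product `C[C@@H:9]1[CH:4]=[CH:8][CH2:2][C@H:6](Cc2cccc(F)c2)[O:7]1` is a six-membered ring holding O7 and one carbon-carbon double bond, with the methyl group on C9 and the fluorinated side chain on C6. The step drawn here, read from left to right, is a hetero-Diels-Alder reaction of a diene with a heterodienophile.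

Questions to carry along. How high is the barrier to making those two new bonds? How much energy lies between the two sides? And how far apart do those numbers stand from one level of theory to another, for this one saddle point?

The saddle point and the minima on both sides were optimised at B3LYP-D3(BJ)/def2-SVP, in the gas phase. Unless something else is named, barriers are counted from the separated molecules and given in electronic energy, in the gas phase, at B3LYP-D3(BJ)/def2-SVP. On those structures the calculation gives a barrier that comes to 13.4 kcal/mol above the separated molecules, in electronic energy at B3LYP-D3(BJ)/def2-SVP in the gas phase. Beside that barrier stands a -28.8 kcal/mol reaction energy between the separate, relaxed molecules of the two sides, in electronic energy at B3LYP-D3(BJ)/def2-SVP in the gas phase.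

Three further levels are on hand, and the first two differ in basis set alone. I take those two one after the other, and the third comes at the end.

Start with the first of the pair, which on the same geometries yields a barrier that comes to 18.8 kcal/mol above the separated molecules, in electronic energy at M06-2X/6-311+G(d,p)//B3LYP-D3(BJ)/def2-SVP in the gas phase. For the two sides of the step there is a -30.7 kcal/mol reaction energy between the separate, relaxed molecules of the two sides, in electronic energy at M06-2X/6-311+G(d,p)//B3LYP-D3(BJ)/def2-SVP in the gas phase. And against the geometry's own level? In electronic energy in the gas phase, the change from B3LYP-D3(BJ)/def2-SVP to M06-2X/6-311+G(d,p)//B3LYP-D3(BJ)/def2-SVP raises the barrier, counted from the separated molecules, by 5.4 kcal/mol.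

Computed on those geometries, the second of the pair has a barrier that comes to 20.8 kcal/mol above the separated molecules, in electronic energy at M06-2X/def2-TZVP//B3LYP-D3(BJ)/def2-SVP in the gas phase. The two sides come out with a -29.6 kcal/mol reaction energy between the separate, relaxed molecules of the two sides, in electronic energy at M06-2X/def2-TZVP//B3LYP-D3(BJ)/def2-SVP in the gas phase. Same question about the geometry's own level: in electronic energy in the gas phase, the change from B3LYP-D3(BJ)/def2-SVP to M06-2X/def2-TZVP//B3LYP-D3(BJ)/def2-SVP raises the barrier, counted from the separated molecules, by 7.4 kcal/mol.

Last, the third level, again on those geometries, has a barrier that comes to 16.2 kcal/mol above the separated molecules, in electronic energy at PBE0-D3(BJ)/def2-TZVP//B3LYP-D3(BJ)/def2-SVP in the gas phase. Next to it I note a -31.5 kcal/mol reaction energy between the separate, relaxed molecules of the two sides, in electronic energy at PBE0-D3(BJ)/def2-TZVP//B3LYP-D3(BJ)/def2-SVP in the gas phase. One more time, the shift: in electronic energy in the gas phase, the change from B3LYP-D3(BJ)/def2-SVP to PBE0-D3(BJ)/def2-TZVP//B3LYP-D3(BJ)/def2-SVP raises the barrier, counted from the separated molecules, by 2.8 kcal/mol.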